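`C[N:5]=[N+:4]=[N-:2].COC(=O)C[C:1]#[CH:7]>>COC(=O)C[c:1]1[n:5](C)[n:4][n:2][cH:7]1`

`N#CC[N:5]=[N+:4]=[N-:2].COC(=O)C[C:1]#[CH:7]>>COC(=O)C[c:1]1[n:5](CC#N)[n:4][n:2][cH:7]1`

Read from left to right, both reactions drawn here are of one class: each is a 1,3-dipolar cycloaddition of an azide to an alkyne.

The single change between the two drawings sits on N5: the methyl member carries a methyl group there, the cyanomethyl member a cyanomethyl group, which is a methylene bearing a cyano group. So the varied group is bonded directly to N5, an atom that gains a bond in the reaction, and in the cyanomethyl member the methylene separates the cyano group from N5. Each azide is a chain of three nitrogens, N5, N4 and N2, with a formal plus charge on N4 and a formal minus charge on N2. The alkyne partner is the same in both: a methyl ester whose methylene carries the alkyne, with C1 as the inner alkyne carbon and C7 as the outer one, which bears a hydrogen. Two bonds form, N5-C1 and N2-C7, and no bond breaks as drawn. C1 and C7 stay joined, as do the three nitrogens, and the triple bond is gone from the drawn product. Each product is a five-membered ring of C1, N5, N4, N2 and C7. C1 holds the ester side chain, C7 its hydrogen, and N5 the methyl group in the methyl member's product and the cyanomethyl group in the cyanomethyl member's product.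

The two barriers have the same kind of zero: the separated molecules; the kind of energy and the medium stay the same throughout: electronic energy, in the gas phase; no structure is optimised anew for either level: the geometries are those of B3LYP-D3(BJ)/def2-SVP; which barrier is the lower is said only for gaps over 1.0 kcal/mol.

At M06-2X/def2-TZVP, the methyl member has a barrier of 20.4 kcal/mol and the cyanomethyl member one of 18.6 kcal/mol; the gap is 1.8 kcal/mol, and the lower barrier is the cyanomethyl member's.

At ωB97M-V/def2-TZVP the calculation gives 17.7 kcal/mol for the methyl member and 15.7 kcal/mol for the cyanomethyl member: the cyanomethyl member has the lower barrier, by 2.0 kcal/mol.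

From M06-2X/def2-TZVP to ωB97M-V/def2-TZVP the methyl member's barrier moves by -2.7 kcal/mol and the cyanomethyl member's by -2.9 kcal/mol; with its sign, as the cyanomethyl member's barrier less the methyl member's, the gap reads -1.8 kcal/mol and then -2.0 kcal/mol: a move of 0.2 kcal/mol.

With 510 pairs of 385 reactions of this class counted, a gap moves by 0.1 kcal/mol in the median where a barrier moves by 2.6 kcal/mol (sizes alone), and by 0.3 kcal/mol or less in eight pairs of ten; the order that is called at M06-2X/def2-TZVP, in 275 pairs, stands at ωB97M-V/def2-TZVP in 258, is turned round in none and is too close to call in 17; the count takes in this pair too.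

With a further pair of the class in view, the estimate of the gap at ωB97M-V/def2-TZVP is the gap at M06-2X/def2-TZVP, to within 0.3 kcal/mol in eight cases of ten; the barriers themselves move at least twice as far: 2.6 kcal/mol in the median against 0.1 kcal/mol; the 0.3 kcal/mol comes from the spread of the gaps' moves and says nothing of the error of either level.

Here the gap moves by 0.2 kcal/mol, which is within the allowance of 0.3 kcal/mol; and the order stands: the lower barrier is the cyanomethyl member's at M06-2X/def2-TZVP and at ωB97M-V/def2-TZVP.

How often such an estimate holds was counted on some computed cases of the class; for further cases it may hold less often.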